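Bonds made and broken, read off `COC1=[CH:8][C@H:4]2[N:6]=[N:7][C@:9]1(C)[N:3]=[N:2]2>>COc1[c:9](C)[n:7][n:6][cH:4][cH:8]1.[N:2]#[N:3]`: C9-N3 and N2-C4 break, and the drawing marks no bond as forming. The step drawn here, read from left to right, is a retro-Diels-Alder loss of dinitrogen from the bicyclic adduct of an azine and an alkyne.

The reactant is a bicycle with C4 and C9 as its bridgeheads. Three bridges of two atoms each join them: N6 and N7, double-bonded to each other, with N6 on C4 and N7 on C9; N2 and N3, also double-bonded, with N2 on C4 and N3 on C9; and C8 with the carbon that carries the methoxy group, a third double bond, with C8 on C4 and the methoxy-bearing carbon on C9. Each ring of the bicycle is six-membered. C4 bears one hydrogen, C9 a methyl group, and C8 one hydrogen.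

Breaking C9-N3 and N2-C4 frees the bridge of N2 and N3 as `[N:2]#[N:3]`, and N3-N2 becomes a triple bond. What remains is `COc1[cH:8][cH:4][n:6][n:7][c:9]1C`, a six-membered ring of alternating bonds with N6 and N7 as neighbours. In it C9-N7, C4-N6 and C4-C8 gain double-bond character, and N6-N7 gives up its plain double bond. Outside the ring, C9 now bears only the methyl group and C4 only its hydrogen.

One level throughout, B3LYP-D3(BJ)/def2-SVP, geometries and harmonic frequencies included; 298.15 K, an ideal gas at 1 atm; in this class one molecule passes through the saddle point; each barrier is taken from the reactant at its lowest located minimum. Three terms lead from the electronic barrier to the free energy of activation: zero-point energy, thermal enthalpy, and minus the temperature times the entropy, each as a change. In electronic energy the barrier is 1.0 kcal/mol, in free energy 0.2 kcal/mol: this step's correction comes to -0.8 kcal/mol. 53 of this class's steps give a median correction of -0.8 kcal/mol; their middle four fifths span -1.0 kcal/mol to -0.7 kcal/mol; the step told here lies inside that range. Once 0.8 kcal/mol was taken off, the electronic barrier came within the margin, 0.2 kcal/mol, of the barrier in free energy in at least four of five counted steps; estimate a further step likewise. Checked on this step itself: 0.2 kcal/mol from the rule, 0.2 kcal/mol from the calculation, a distance of 0.0 kcal/mol, inside the margin.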